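In `C1C[C:6](=[CH2:7])[C:5]1=[CH2:9]` a four-membered ring carries a methylene end on each of two neighbouring ring carbons: C7 sits on C6, C9 sits on C5, and C5-C6 joins the two ring carbons. The remaining two ring atoms are plain methylene carbons. In `COCC[CH:3]=[O:2]` the carbonyl carbon C3 bears one hydrogen and a two-carbon chain that ends in a methoxy group, and O2 is the carbonyl oxygen. The step as drawn is `C1C[C:6](=[CH2:7])[C:5]1=[CH2:9].COCC[CH:3]=[O:2]>>COCC[C@H:3]1[CH2:9][C:5]2=[C:6](CC2)[CH2:7][O:2]1`. As drawn, from left to right, this step is a hetero-Diels-Alder reaction of a diene with a heterodienophile.

Setting the two sides against each other, C9-C3 and C7-O2 are the two new bonds. C3-O2 drops to a single bond, C9-C5 drops to a single bond, C6-C7 drops to a single bond, and C5-C6 rises to a double bond. The product therefore holds a six-membered ring of O2, C3, C9, C5, C6 and C7, which shares C5-C6 with the four-membered ring, and C3 keeps the chain with the methoxy group. The transition state is endo, and at that saddle point the reacting atoms form a ring of six atoms.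

The saddle point and the minima on both sides were optimised at B3LYP-D3(BJ)/def2-SVP in the gas phase; every other level here is a single point on those geometries. How high is the barrier of this step, and how far does its number differ from one level to the next? What does the reaction energy come to at each level? The level is B3LYP-D3(BJ)/def2-SVP in the gas phase, the energies are given in electronic energy and a barrier is counted from the separated molecules, unless something else is named.

Four other levels stand on the same geometries, taken here one after another. Going from B3LYP-D3(BJ)/def2-SVP to B3LYP/6-31G(d)//B3LYP-D3(BJ)/def2-SVP, in electronic energy in the gas phase, raises the barrier, counted from the separated molecules, by 7.4 kcal/mol. Next, going from B3LYP-D3(BJ)/def2-SVP to B3LYP-D3(BJ)/def2-TZVP//B3LYP-D3(BJ)/def2-SVP, in electronic energy in the gas phase, raises the barrier, counted from the separated molecules, by 3.4 kcal/mol. A change of functional comes in with the remaining two levels: going from B3LYP-D3(BJ)/def2-SVP to M06-2X/6-311+G(d,p)//B3LYP-D3(BJ)/def2-SVP, in electronic energy in the gas phase, raises the barrier, counted from the separated molecules, by 3.6 kcal/mol, and going from B3LYP-D3(BJ)/def2-SVP to ωB97X-D/def2-SVP//B3LYP-D3(BJ)/def2-SVP, in electronic energy in the gas phase, raises the barrier, counted from the separated molecules, by 3.0 kcal/mol.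

What, then, are the barriers themselves? With the saddle point and the minima on both sides kept as optimised at B3LYP-D3(BJ)/def2-SVP, the barrier in electronic energy above the separated molecules in the gas phase comes to 22.1 kcal/mol at B3LYP-D3(BJ)/def2-SVP, 29.5 kcal/mol at B3LYP/6-31G(d), 25.5 kcal/mol at B3LYP-D3(BJ)/def2-TZVP, 25.7 kcal/mol at M06-2X/6-311+G(d,p) and 25.1 kcal/mol at ωB97X-D/def2-SVP.

Now the two ends of the step. The minima on either side give a -20.6 kcal/mol reaction energy between the separate, relaxed molecules of the two sides, in electronic energy at B3LYP-D3(BJ)/def2-SVP in the gas phase. The same order of levels continues with a -15.1 kcal/mol reaction energy between the separate, relaxed molecules of the two sides, in electronic energy at B3LYP/6-31G(d)//B3LYP-D3(BJ)/def2-SVP in the gas phase, then a -14.0 kcal/mol reaction energy between the separate, relaxed molecules of the two sides, in electronic energy at B3LYP-D3(BJ)/def2-TZVP//B3LYP-D3(BJ)/def2-SVP in the gas phase. Then come a -23.3 kcal/mol reaction energy between the separate, relaxed molecules of the two sides, in electronic energy at M06-2X/6-311+G(d,p)//B3LYP-D3(BJ)/def2-SVP in the gas phase and a -26.2 kcal/mol reaction energy between the separate, relaxed molecules of the two sides, in electronic energy at ωB97X-D/def2-SVP//B3LYP-D3(BJ)/def2-SVP in the gas phase.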